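`O=[C:8]=[CH:6]Cl.COc1ccccc1[CH:4]=[O:7]`

How high is the barrier of this ring closure, you ask, and what happens to it when the group on C6 changes?

Let us begin with the drawn structures and leave the numbers for later. Take the chloro member. Its partner `O=[C:8]=[CH:6]Cl` carries the chlorine on C6, which also bears one hydrogen and is double-bonded to C8. C8 is the central carbon of the unit and holds a doubly bonded oxygen of its own. The other partner, `COc1ccccc1[CH:4]=[O:7]`, is the same in all four members. It is an aldehyde whose carbon C4 is double-bonded to O7 and attached to a benzene ring, with a methoxy group on the neighbouring ring carbon.

The event is also shared, and here it is for the chloro member: `O=[C:8]=[CH:6]Cl.COc1ccccc1[CH:4]=[O:7]>>COc1ccccc1[C@@H:4]1[C@@H:6](Cl)[C:8](=O)[O:7]1`. C6-C4 forms as a new bond and C8-O7 forms as a new bond. C6-C8 drops to a single bond, and C4-O7 drops to a single bond. The product, `COc1ccccc1[C@H]1OC(=O)[C@@H]1Cl`, holds a four-membered ring of three carbons and one oxygen.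

Only one thing differs, and it sits right on a reacting atom. Beside the chloro partner stand `O=[C:8]=[CH:6]Br` in the bromo member, `O=[C:8]=[CH:6]F` in the fluoro member and `C[CH:6]=[C:8]=O` in the methyl member. Three members place a halogen atom directly on C6, and the fourth places a carbon there.

Before any calculation, a forecaster looked at these structures. The forecaster reasoned that negative charge would gather on C6 as O7 reached toward C8. The forecaster expected that the barrier would depend on how well the group on C6 could take up that charge. A methyl group should push electron density into C6 and should make its partner less electrophilic. All three halogens should lower the barrier relative to methyl. The forecaster reasoned that larger, more polarizable halogens would spread the charge best, while fluorine would repel the neighbouring center through its lone pairs. The forecaster expected that the barriers would rise from the bromo member through the chloro member and the fluoro member to the methyl member.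

Now we can turn to the climb itself. Energies are given in electronic energy at ωB97M-V/def2-TZVP//B3LYP-D3(BJ)/def2-SVP in the gas phase, unless something else is named, and a barrier is counted from the separated molecules. Concerning the four barriers, the blind forecast that the barriers would rise in the order the bromo member, the chloro member, the fluoro member and the methyl member does not hold: in rising order of the barrier in electronic energy above the separated molecules at ωB97M-V/def2-TZVP//B3LYP-D3(BJ)/def2-SVP in the gas phase: the fluoro member, 8.1 kcal/mol; the chloro member, 13.0 kcal/mol; the bromo member, 14.7 kcal/mol; the methyl member, 20.3 kcal/mol. The calculation finds a range of 12.2 kcal/mol between the lowest and the highest value of the barrier in electronic energy above the separated molecules at ωB97M-V/def2-TZVP//B3LYP-D3(BJ)/def2-SVP in the gas phase in the series.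

Which other quantities change from member to member? Take them one at a time. For the ring closure as a whole, in rising order of the reaction energy in electronic energy between the separate, relaxed molecules of the two sides at ωB97M-V/def2-TZVP//B3LYP-D3(BJ)/def2-SVP in the gas phase: the fluoro member, -43.9 kcal/mol; the chloro member, -37.1 kcal/mol; the bromo member, -35.8 kcal/mol; the methyl member, -33.8 kcal/mol.

Does the reaction energy go along with the barrier here?

Among the four members, the reaction energy between the separate, relaxed molecules of the two sides rises with the barrier in electronic energy above the separated molecules at ωB97M-V/def2-TZVP//B3LYP-D3(BJ)/def2-SVP in the gas phase.

Next comes the contact between the two carbons that bond at the transition state. In the optimised structures, in rising order of the length of C6-C4 at the transition state: the bromo member, 2.55 Å; the methyl member, 2.59 Å, and the chloro member, 2.60 Å, about the same; the fluoro member, 2.65 Å.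

And does the C6-C4 distance go with the barrier?

Among the four members, in four of the five pairs that differ in both, the lower barrier in electronic energy above the separated molecules at ωB97M-V/def2-TZVP//B3LYP-D3(BJ)/def2-SVP in the gas phase goes with the longer C6-C4 distance at the transition state, in the other one with the shorter; in one further pair the barrier differs though that distance does not.

The second new bond has its own lengths. For C8-O7, in rising order of the length of C8-O7 at the transition state: the bromo member, 1.57 Å, and the methyl member, 1.58 Å, and the chloro member, 1.59 Å, about the same; the fluoro member, 1.72 Å.

A length is one measure, and the progress of a bond is another. To follow that progress, by bond order is meant the Wiberg bond order in the IAO basis, at B3LYP-D3(BJ)/def2-SVP. Counted this way, in rising order of the share of its change in bond order that C8-O7 has made at the transition state: the fluoro member, 42%; the chloro member, 57%, and the bromo member, 60%, and the methyl member, 60%, about the same. The carbon-carbon bond has its own shares, two members at a time. C6-C4 stands at 15% of its change in bond order at the transition state of the fluoro member, and C6-C4 stands at 20% of its change in bond order at the transition state of the chloro member. C6-C4 stands at 22% of its change in bond order at the transition state of the bromo member, and C6-C4 stands at 24% of its change in bond order at the transition state of the methyl member.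

Now set the two new bonds side by side within each member. At the transition state of the fluoro member, C8-O7 is further along than C6-C4, and C8-O7 is further along than C6-C4 at the transition state of the chloro member. C8-O7 is further along than C6-C4 at the transition state of the bromo member, and at the transition state of the methyl member, C6-C4 is less advanced than C8-O7.

One question remains, and that is where each saddle point stands on its path. The transition state of the fluoro member is early, and the transition state of the chloro member is early. The transition state of the bromo member is central, and the transition state of the methyl member is central.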